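`Br[C:7]1=[CH:5][C:10](=[O:4])[C:3](=[O:9])[O:6]1>>Br[C:7]([CH:5]=[C:10]=[O:4])=[O:6].[C-:3]#[O+:9]`

`FC(F)[C:7]1=[CH:5][C:10](=[O:4])[C:3](=[O:9])[O:6]1>>FC(F)[C:7]([CH:5]=[C:10]=[O:4])=[O:6].[C-:3]#[O+:9]`

As drawn, from left to right, either reaction is a loss of carbon monoxide from a furan-2,3-dione to an alpha-oxoketene.

One change separates the two structures: the bromo member has a bromine atom on C7 where the difluoromethyl member has a difluoromethyl group. The rest of the drawing is the same, labels included. The reactant is a five-membered ring of four carbons and one oxygen. Going round it: C7, C5, C10, C3, O6, then back to C7. C5 carries the one ring hydrogen, and C10 and C3 are neighbouring carbonyl carbons, with O4 on C10 and O9 on C3.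

Two bonds break, O6-C3 and C3-C10, both at C3, and no new bond forms between separate atoms. C3 departs with O9, and C3-O9 rises to a triple bond. In what remains of the ring, O6-C7 rises to a double bond, C5-C7 drops to a single bond and C10-C5 rises to a double bond.

The changed group sits on C7, which is in neither breaking bond: it is one bond from O6 and two bonds from C3. Each member gives carbon monoxide and an open-chain ketene, with O6 as a carbonyl oxygen on C7 and the ketene unit at C5, C10 and O4.

The two barriers have one kind of zero: the reactant at its lowest located minimum; no lower barrier is named where the two lie within 1.0 kcal/mol; the energies at both levels rest on the geometries optimised at B3LYP-D3(BJ)/def2-SVP; every barrier below is an electronic energy in the gas phase. The bromo member's barrier stands at 17.2 kcal/mol and the difluoromethyl member's at 23.9 kcal/mol at B3LYP-D3(BJ)/def2-SVP; the gap is 6.7 kcal/mol, and the lower barrier is the bromo member's. For the bromo member the barrier at ωB97M-V/def2-TZVP is 18.2 kcal/mol, for the difluoromethyl member it is 24.6 kcal/mol, a gap of 6.4 kcal/mol with the bromo member as the lower. Going from B3LYP-D3(BJ)/def2-SVP to ωB97M-V/def2-TZVP, the barrier of the bromo member moves by +1.0 kcal/mol, that of the difluoromethyl member by +0.7 kcal/mol; taken as the difluoromethyl member's barrier less the bromo member's, the gap is +6.7 kcal/mol at B3LYP-D3(BJ)/def2-SVP and +6.4 kcal/mol at ωB97M-V/def2-TZVP, a move of 0.3 kcal/mol. Taking the counted pairs of the class together, 345 pairs of 238 reactions, 0.7 kcal/mol is the median size of a barrier's move and 0.5 kcal/mol that of a gap's; eight of ten gaps move by 1.9 kcal/mol or less; of the 196 pairs whose gap is called at B3LYP-D3(BJ)/def2-SVP, the order is kept at ωB97M-V/def2-TZVP by 171, turned round by 2 and too close to call for 23; this pair is among those counted. Should a further pair of this class come up, the estimate of the gap at ωB97M-V/def2-TZVP is the gap at B3LYP-D3(BJ)/def2-SVP, to within 1.9 kcal/mol in eight cases of ten; the barriers themselves move somewhat further: 0.7 kcal/mol in the median against 0.5 kcal/mol, less than twice as far; these numbers are on the change of level alone, not on how true either level is. This pair's own move of the gap, 0.3 kcal/mol, lies within the 1.9 kcal/mol of eight in ten; the pair's order holds: the bromo member has the lower barrier at B3LYP-D3(BJ)/def2-SVP and at ωB97M-V/def2-TZVP.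

How often such an estimate holds was counted on some computed cases of the class; for further cases it may hold less often.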